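Look at `CC(C)[C:7]([CH:8]=[CH2:4])=[O:9].C1[CH:1]=[CH:2]1>>CC(C)[C:7]1=[CH:8][CH2:4][C@H:1]2C[C@H:2]2[O:9]1` and ask what sits on or next to the reacting atoms. An isopropyl group sits on the carbonyl carbon C7, C8 carries one hydrogen, and C4 carries two. The step drawn here, read from left to right, is a hetero-Diels-Alder reaction of a heterodiene with an alkene.

What is the heterodiene? It is the ketone `[CH2:4]=[CH:8][C:7](=[O:9])C(C)C`, whose reacting chain runs O9, C7, C8, C4, with double bonds drawn at C7-O9 and C4-C8. And the alkene? It is cyclopropene, `[CH:2]1=[CH:1]C1`: C1 and C2 share the double bond, each bears one hydrogen, and a methylene carbon bonded to both closes the three-membered ring.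

Which bonds change? Two bonds form, C4-C1 and O9-C2. C7-O9 drops to a single bond. C4-C8 drops to a single bond. C8-C7 rises to a double bond. C1-C2 drops to a single bond.

What is new in `CC(C)[C:7]1=[CH:8][CH2:4][C@H:1]2C[C@H:2]2[O:9]1`? A six-membered ring holding O9 is fused at C1-C2 to the three-membered ring, and C2 now bears the oxygen.

The two barriers are taken from the separated molecules; one level serves throughout, B3LYP-D3(BJ)/def2-SVP in the gas phase, for geometries and harmonic frequencies too; in this class two molecules meet at the saddle point. The path computed for this step runs through the exo saddle point, though the endo one is lower in energy. To the electronic barrier is added the change in zero-point energy, the energy that a molecule's vibrations keep even at absolute zero. The electronic barrier of this step, 10.2 kcal/mol, becomes 11.8 kcal/mol with zero-point energy: the correction amounts to +1.6 kcal/mol. 153 steps counted for the class: a median correction of +1.7 kcal/mol, four in five between +1.4 kcal/mol and +2.0 kcal/mol; this step's correction lies inside that range. Adding 1.7 kcal/mol to the electronic barrier of each of these steps gave the one with zero-point energy to within 0.3 kcal/mol in at least four cases in five: the margin to keep. Applied here the rule yields 11.9 kcal/mol, the calculation 11.8 kcal/mol; that leaves 0.1 kcal/mol, which is inside the margin.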